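What did the forecaster have in front of it? Two drawn molecules, the product, the list of bonds that change, the shape of the saddle point (a ring of six reacting atoms, exo, with the aldehyde's carbonyl group s-cis to the reacting double bond beside it), and the level and medium of the calculation. It had no energy, no length and no bond order.

What do the drawings say? The reaction is `o1[cH:8][cH:3][cH:2][cH:1]1.CO/[CH:9]=[CH:7]/C=O>>CO[C@H:9]1[C@@H:8]2O[C@@H:1]([CH:2]=[CH:3]2)[C@@H:7]1C=O`. Here partner A is `[cH:2]1[cH:3][cH:8]o[cH:1]1`, which bears C1, C2, C3 and C8, and partner B is `CO/[CH:9]=[CH:7]/C=O`, which bears C7 and C9. Partner A is a five-membered ring with one oxygen, and C1 and C8 are the two carbons next to that oxygen. In partner B, C9 carries the methoxy group and C7 carries the aldehyde group. C8-C9 forms and C1-C7 forms, so a new six-membered carbon ring closes and the ring oxygen of partner A bridges it. C3-C2 rises to a double bond, and C9-C7 drops to a single bond.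

How did the forecaster get from there to the two lengths? The forecaster reasoned that the methoxy group pushes electron density through the double bond toward the carbonyl group. It reasoned that C9 would then be the carbon of partner B most ready to take electrons from partner A, while C7 would be enolate-like. C8-C9 was therefore expected to be the shorter of the two forming bonds at the saddle point, and C1-C7 was expected to be the longer.

How did it arrive at a barrier? The forecaster argued that the same push from the methoxy group should raise the lowest empty orbital of partner B. It thought that partner B should react less readily than an enal without the methoxy group. The forecaster assumed that partner A would pay an added price for giving up its cyclic conjugation. From these two handicaps it guessed its value for the climb.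

Where on the path did it put the saddle point? The forecaster thought that the reaction would release only a small amount of energy, and that distorting partner A would be costly. It concluded that the transition state should be central.

How long is the bond at the methoxy-bearing carbon? The optimised saddle point has C8-C9 measuring 1.84 Å at the transition state, against C8-C9 measuring 1.57 Å at the product end of the path. For this length, the blind forecast of 2.15 Å for C8-C9 at the transition state came out 0.31 Å too long.

And the bond at the aldehyde-bearing carbon? The same structure shows C1-C7 measuring 2.33 Å, and the finished bond appears as C1-C7 measuring 1.58 Å at the product end of the path. The blind forecast of 2.42 Å for C1-C7 at the transition state came out 0.09 Å too long, which counts as a hit.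

How far have the two bonds come in bond order? A convention is needed for that question: charges are IAO charges and bond orders are Wiberg bond orders in the IAO basis, at B3LYP-D3(BJ)/def2-SVP. By this count C8-C9 has covered 66% of the way to its product bond order at the transition state, and C1-C7 has covered 35% of the way to its product bond order. In the calculation, on average the two forming bonds stand at 50% of their change in bond order. As to the place of the saddle point on the path, the blind forecast that the transition state would be central holds: the transition state is central.

What does it cost to bring the partners into shape? The convention for energies comes in here: unless something else is named, an energy here is an electronic energy at ωB97M-V/def2-TZVP on geometries from B3LYP-D3(BJ)/def2-SVP in the gas phase, and a barrier is counted from the separated molecules. Splitting the climb into its parts gives an electronic distortion energy of partner A of 25.7 kcal/mol at B3LYP-D3(BJ)/def2-SVP in the gas phase. For the other molecule the same analysis yields an electronic distortion energy of partner B of 22.4 kcal/mol at B3LYP-D3(BJ)/def2-SVP in the gas phase. Against these two costs stands an electronic interaction energy of -22.8 kcal/mol between the two distorted partners at the transition state at B3LYP-D3(BJ)/def2-SVP in the gas phase.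

What does the reaction give back? The calculation finds a reaction energy in electronic energy between the separate, relaxed molecules of the two sides at ωB97M-V/def2-TZVP//B3LYP-D3(BJ)/def2-SVP in the gas phase that comes to -4.4 kcal/mol.

How high is the climb? On the level of the geometries the computed result is a barrier of 25.2 kcal/mol in electronic energy above the separated molecules at B3LYP-D3(BJ)/def2-SVP in the gas phase. The single-point energies lead to a barrier of 28.5 kcal/mol in electronic energy above the separated molecules at ωB97M-V/def2-TZVP//B3LYP-D3(BJ)/def2-SVP in the gas phase. On that height, the blind forecast of 22.0 kcal/mol for the barrier in electronic energy above the separated molecules at ωB97M-V/def2-TZVP//B3LYP-D3(BJ)/def2-SVP in the gas phase came out 6.5 kcal/mol too low.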